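`CS(=O)(=O)[O:5][CH:4]1[CH2:3][CH2:9][N:6]([C:8](c2cc(-c3ccc(Cl)cc3)n(-c3ccc(F)cc3)n2)=[O:1])[CH2:2][CH2:7]1`

A student looks at this drawing and asks what it costs the ring to leave its chair. Start at the far end, with the chlorophenyl ring. It hangs on a pyrazole carbon beside the nitrogen that carries the fluorophenyl ring. The remaining substituted carbon of the pyrazole bonds to the carbonyl carbon C8, which holds O1 and joins N6 of a piperidine ring. Going round from N6 you pass C2, C7, C4, C3 and C9 and return to N6. C4 carries O5, and O5 carries the methanesulfonyl group. The moving part is that ring, read as C3-C9-N6-C2-C7-C4. The motion is a piperidine ring moving out of its chair. The answer comes in two stages, a forecast from the drawing alone and then a calculation. Coordinates and energies stem from a neural network potential, OrbMol v2.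

The forecaster began at N6, which conjugation with the carbonyl C8-O1 held almost flat, and reasoned that this flattened end of the chair had already shed part of the torsional cost of the half-chair-like barrier region, putting the barrier a little under that of plain cyclohexane. The amide plane still pressed on the methylenes C2 and C9, and that strain, changing as the ring distorted, took back part of the saving. The forecaster then turned to O5, which started axial and raised the reference chair through contacts with the axial hydrogens on C2 and C9, though only mildly, the oxygen being small and the sulfonyl pointing away. Leaving the chair relieved those contacts, which trimmed the apparent cost of both the barrier and the product. In the twist-boat, the forecaster reasoned, the carbon-oxygen bond at C4 could settle into a pseudo-equatorial or isoclinal position, perhaps with better dipole alignment toward the amide across the ring. The pyrazole and aryl groups were dismissed as distant spectators. The twist-boat was therefore placed a little below its cyclohexane counterpart.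

Now the calculation, starting with its reference level. The potential stands in for ωB97M-V/def2-TZVPD. Geometry comes first. O5 on C4 is axial in the starting chair. Whether this chair is the lower of the two was not computed. From the chair the ring goes over to a twist-boat. In the chair the total pucker of the ring is 0.56 Å, at the transition state 0.57 Å, in the twist-boat 0.78 Å. The total of the bond angles around N6 reads 360° at the transition state, against about 360° in the chair and about 355° in the twist-boat. At the saddle point the departure from flat about N6-C8 comes to about 5°. The measure is gas-phase electronic energy, from the starting minimum. The path crosses a saddle point 7.5 kcal/mol above the start. A single starting conformer underlies the barrier. On the barrier the forecaster named 9.5 kcal/mol, which is 2.0 kcal/mol too high. The step ends 1.1 kcal/mol above its start. 6.4 kcal/mol for the reverse step completes the profile. The guess for end minus start, 4.0 kcal/mol, turned out 2.9 kcal/mol too high. A last limit applies to this answer. The inverted chair lies beyond this step and was not calculated.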